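`O=[C:2]=[C:4](Cl)Cl.C1[CH:1]=[CH:3]1`

The bonds that have to be made and broken, among the labelled atoms C1 to C4, stand in the reaction as drawn: `O=[C:2]=[C:4](Cl)Cl.C1[CH:1]=[CH:3]1>>O=[C:2]1[C:4](Cl)(Cl)[C@@H:3]2C[C@H:1]12`. As drawn, from left to right, this step is a [2+2] cycloaddition of a ketene with an alkene to a cyclobutanone. Two molecules stand on the left. The ketene is dichloroketene, `O=[C:2]=[C:4](Cl)Cl`; C2 is its carbonyl carbon, and C4 is the carbon that bears both chlorine atoms. The alkene is cyclopropene, `[CH:3]1=[CH:1]C1`, a three-membered ring of two methine carbons and one methylene carbon. C1 and C3 are its two methine carbons, each with one hydrogen, and the double bond joins them. One molecule stands on the right, `O=[C:2]1[C@H:1]2C[C@H:3]2[C:4]1(Cl)Cl`, in which a four-membered ring and a three-membered ring share an edge. Two bonds are new: C4-C3 forms, and C2-C1 forms. One double bond in each reactant gives way: C4-C2 drops to a single bond, and C1-C3 drops to a single bond. No bond is drawn as broken outright. C1 and C3 are drawn as stereocentres in the product. Energies, geometries and harmonic frequencies alike come from B3LYP-D3(BJ)/def2-SVP, gas phase; for both reaction energies the reactant side's energy is taken off the product side's: a difference between the separate, relaxed molecules of the two sides; in this class two molecules become one; each species counts as an ideal gas at 1 atm, 298.15 K. This step's reaction energy is -67.1 kcal/mol in electronic energy and -50.2 kcal/mol in free energy: a correction of +16.9 kcal/mol. By itself the entropy term is +13.9 kcal/mol: of two molecules' translation and rotation only one molecule's is left in the product; the rest of the correction, +3.0 kcal/mol, is zero-point energy and thermal enthalpy. Taking every class together, over 22,021 computed steps in which two molecules become one, none larger than 28 non-hydrogen atoms, +18.1 kcal/mol is the median correction, and from +16.1 kcal/mol to +19.7 kcal/mol lie four in five; a step of an unknown class can go by this: add 18.1 kcal/mol to its electronic reaction energy, give or take 2.0 kcal/mol. That count is mostly of cycloadditions, though, and a whole class of any kind can lie outside its margin, often at about 15 kcal/mol. In this one class 85 steps are counted: median correction +17.1 kcal/mol, four fifths of them between +16.0 kcal/mol and +18.3 kcal/mol; the step told here stands inside that range. To estimate the reaction energy in free energy of a further step of this class, add 17.1 kcal/mol to its electronic reaction energy and allow 1.2 kcal/mol, as far as that range reaches from the median; neither margin says how accurate a reaction energy is at this level: each measures the spread of the correction. The coarser rule, worked on this step, gives -49.0 kcal/mol where the calculation has -50.2 kcal/mol: 1.2 kcal/mol apart, inside the coarser rule's margin of 2.0 kcal/mol. The class's rule, worked likewise: -67.1 kcal/mol plus 17.1 kcal/mol gives -50.0 kcal/mol, 0.2 kcal/mol from the computed -50.2 kcal/mol, inside the class's margin of 1.2 kcal/mol; of the two the class's rule lands nearer.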